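For the reaction `OC(/[CH:9]=[CH:2]/c1cc(=O)n(nc1)Cc1ccccc1)=O.C1[CH:7]=[CH:1][CH:8]=[CH:6]1.c1(C(F)(F)F)cc(cc(c1)NC(=S)Nc1cc(cc(c1)C(F)(F)F)C(F)(F)F)C(F)(F)F>>C1[C@@H:7]2[CH:1]=[CH:8][C@H:6]1[C@H:9]([C@@H:2]2c1cc(n(Cc2ccccc2)nc1)=O)C(=O)O.c1c(cc(C(F)(F)F)cc1NC(Nc1cc(cc(c1)C(F)(F)F)C(F)(F)F)=S)C(F)(F)F`, which of the new carbon-carbon bonds is the shorter at the transition state, and how high is the barrier?

The drawing shows a Diels-Alder reaction of an unsaturated carbonyl compound with a thiourea beside it.

Begin with the reactants, atom by atom. In the substrate, a double bond joins C9 to C2; C9 carries the carboxylic acid group, and C2 carries a six-membered ring with two adjacent nitrogens, a ring carbonyl and a benzyl group on one nitrogen. In the cyclopentadiene, double bonds join C7 to C1 and C8 to C6, a single bond joins C1 to C8, and a methylene group links C7 and C6 to close a five-membered ring. The diaryl thiourea bears two trifluoromethyl groups on each aryl ring and is drawn the same on both sides of the arrow.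

Now the bonds. C2-C7 and C9-C6 form. C9-C2, C7-C1 and C8-C6 each drop to a single bond, and C1-C8 rises to a double bond. The acid group sits on C9 and the ring on C2, so the two ends of the alkene carry different groups. Are the two new contacts equal in length at the transition state? How much bonding does each carry there, and what has become of the drawn double bonds? Both energies and geometries rest on a neural network potential named OrbMol v2. The potential stands in for ωB97M-V/def2-TZVPD. A small network taught on related steps at the potential's target DFT level corrected both geometries and energies.

C2-C7 at the saddle point, 2.14 Å, is shorter than C9-C6, 2.28 Å. GFN2-xTB provided the Wiberg bond orders. Across these two contacts the computation shows a C2-C7 bond order of 0.35 at the saddle point and a C9-C6 bond order of 0.27. The alkene of the substrate shows a C9-C2 bond order of 1.40. The drawn double bonds of the cyclopentadiene show a C7-C1 bond order of 1.43 and a C8-C6 bond order of 1.47. Its drawn single bond between them has a C1-C8 bond order of 1.41. For the finished bonds, the computed structure has C2-C7 of length 1.57 Å at the path's end and C9-C6 at 1.57 Å at the path's product end.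

What remains is the energy: what is the barrier, and where does the step finish? The measure is gas-phase electronic energy, from the starting minimum; at the reactant end the molecules lie together as a single complex. This step carries a 15.8 kcal/mol barrier. Its balance is a reaction energy that comes to -22.8 kcal/mol between the path's two minima, where the products stay together as one complex. A single conformer and arrangement of the partners was followed, and a lower one is not ruled out. The drawing leaves out a hydrogen bond from a hydrogen on nitrogen of the diaryl thiourea to a carbonyl oxygen (two bonds from C9), present at all three points. The carbonyl group on the alkene lies under the diene (endo), and the other approach is not told here.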